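What is the barrier of this step, given that one saddle point can be quoted as several numbers?

The bonds to be made and broken are read off `CC(=O)N(C)[C@]1(C)C[C@@H:8]2[CH:1]=[N:9][C@H:7]1[N:3]=[N:5]2>>CC(=O)N(C)[C@]1(C)C[CH:8]=[CH:1][N:9]=[CH:7]1.[N:5]#[N:3]`: C8-N5 and N3-C7 break, and no new bond joins atoms that were apart. In the same step N9-C1 drops to a single bond, C8-C1 and C7-N9 each rise to a double bond, and N5-N3 rises to a triple bond. C7 and C8 are the bridgeheads of the reactant. They are linked through N3 and N5, through N9 and C1, and by a third path through a methylene group and the ring carbon that bears a methyl group and the amide group. As drawn, from left to right, this step is a retro-Diels-Alder loss of dinitrogen from the bicyclic adduct of an azine and an alkene.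

Three things are open. How high does the saddle point stand above the bicycle, how far does that number move from one kind of energy to the next, and from which minimum is it counted?

What follows is electronic energy at ωB97M-V/def2-TZVP on geometries from B3LYP-D3(BJ)/def2-SVP in the gas phase wherever nothing else is named, with each barrier counted from the reactant at its lowest located minimum. Bare electronic energy comes first, and for it the calculation finds a 12.6 kcal/mol barrier in electronic energy above the reactant at its lowest located minimum at ωB97M-V/def2-TZVP//B3LYP-D3(BJ)/def2-SVP in the gas phase. With zero-point energy included, the step carries a 10.5 kcal/mol barrier in electronic energy with zero-point energy above the reactant at its lowest located minimum at ωB97M-V/def2-TZVP//B3LYP-D3(BJ)/def2-SVP in the gas phase. Passing to enthalpy, the step shows a 10.8 kcal/mol barrier in enthalpy above the reactant at its lowest located minimum at ωB97M-V/def2-TZVP//B3LYP-D3(BJ)/def2-SVP in the gas phase. Free energy is the next kind, and the harmonic treatment yields a 10.1 kcal/mol barrier in free energy (harmonic, 1 atm) above the reactant at its lowest located minimum at ωB97M-V/def2-TZVP//B3LYP-D3(BJ)/def2-SVP in the gas phase. How much hangs on the low modes? Treated after Grimme, they give a 10.2 kcal/mol barrier in free energy (low modes after Grimme, 1 atm) above the reactant at its lowest located minimum at ωB97M-V/def2-TZVP//B3LYP-D3(BJ)/def2-SVP in the gas phase.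

The standard state of a free energy for dissolved species is the fixed reference concentration at which each species is taken to be present. Both treatments can be referred to that concentration. The harmonic one comes to a 10.1 kcal/mol barrier in free energy (harmonic, 1 M) above the reactant at its lowest located minimum at ωB97M-V/def2-TZVP//B3LYP-D3(BJ)/def2-SVP in the gas phase. The one with low modes after Grimme comes to a 10.2 kcal/mol barrier in free energy (low modes after Grimme, 1 M) above the reactant at its lowest located minimum at ωB97M-V/def2-TZVP//B3LYP-D3(BJ)/def2-SVP in the gas phase.

Where does the count start? A single molecule enters the step, so there are no separated partners and no complex to choose between. Measured from the minimum at the reactant end of the path, the step has a 12.6 kcal/mol barrier in electronic energy above the minimum at the reactant end of the path at ωB97M-V/def2-TZVP//B3LYP-D3(BJ)/def2-SVP in the gas phase.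

Where does the step lead? The path has a reaction energy in electronic energy between the minima at the two ends of the path at B3LYP-D3(BJ)/def2-SVP in the gas phase that comes to -31.9 kcal/mol. The step has a reaction energy in electronic energy between the minima at the two ends of the path at ωB97M-V/def2-TZVP//B3LYP-D3(BJ)/def2-SVP in the gas phase that comes to -33.8 kcal/mol.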